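Which bonds change in this step, and what barrier does the calculation give for it? In `CCC[C:7]1([N+:3](C)(C)[O-:4])CC[CH2:2]1>>CCC[C:7]1=[CH:2]CC1.C[N:3](C)[OH:4]`, the cyclobutane ring of the reactant has C7 carrying a propyl chain and N3, and C2, the ring neighbour of C7, carrying H2. The step drawn here, read from left to right, is a Cope elimination. N3 bears two methyl groups and O4, with a formal positive charge on N3 and a formal negative charge on O4. C2 bears a second hydrogen beside H2 and is also bonded to a ring methylene group. H2 passes from C2 to O4: H2-C2 breaks and H2-O4 forms. C7-N3 breaks in the same step, and C2-C7 rises to a double bond. One product is `CCC[C:7]1=[CH:2]CC1`, a cyclobutene with the propyl chain on C7 and one hydrogen on C2. The other is `C[N:3](C)[OH:4]`, a hydroxylamine with two methyl groups on N3 and the former H2 on O4. Neither product carries a formal charge. Nothing was optimised in a solvent model: the gas-phase geometries are kept, and the energy in such a model is computed on them as they are; one level serves throughout, B3LYP-D3(BJ)/def2-SVP, and the energies are electronic; barriers are heights above the reactant at its lowest located minimum. This step's barrier is 22.4 kcal/mol in the gas phase and 26.8 kcal/mol in a conductor-like polarizable continuum model of acetonitrile, a shift of +4.4 kcal/mol with the change of medium. Across the 86 steps counted in this class, the median shift of the barrier is +4.5 kcal/mol; eight of ten lie between +2.5 kcal/mol and +5.6 kcal/mol; this step, itself not counted, lies within that span. Should a further step of the class come up, the barrier in the conductor-like model of acetonitrile is estimated as the one in the gas phase plus 4.5 kcal/mol, in most cases within 2.0 kcal/mol (so far does the span reach from its median); such a margin leaves the continuum model's own error aside. With this step's own numbers the rule reads 22.4 kcal/mol plus 4.5 kcal/mol, or 26.9 kcal/mol, and the calculation in the conductor-like model of acetonitrile has 26.8 kcal/mol; the two lie 0.1 kcal/mol apart, inside the margin; without the 4.5 kcal/mol of the rule the gap is 4.4 kcal/mol.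

How often such an estimate holds was counted on some computed cases of the class; for further cases it may hold less often.

This step's gas-phase barrier is better taken from ωB97M-V/def2-TZVP, which on the same geometries gives 32.4 kcal/mol.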